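What bonds have to be made and broken in `c1ccc([C:1]#[N+:9][CH2-:3])cc1.C[C:2]#[C:8]c1ccoc1>>C[C:2]1=[C:8](c2ccoc2)[C:1](c2ccccc2)=[N:9][CH2:3]1`, and how far along its path does the saddle point of this step lie?

Two bonds have to be made: C1-C8 and C3-C2. Both are absent on the left of the arrow and present on the right. Nothing is drawn as breaking outright. C8-C2 is drawn as a triple bond on the left and as a double bond on the right, and the carbon-nitrogen triple bond of the other molecule likewise appears as a double bond in the product.

Start with the molecule that carries the nitrogen. Its three reacting atoms form a chain: C1, N9, C3. C1 is triply bonded to N9, N9 has a formal positive charge, and C3 is a methylene end with a formal negative charge, singly bonded to N9. The other molecule brings two reacting atoms, C2 and C8, the two carbons of its triple bond. The step drawn here, read from left to right, is a 1,3-dipolar cycloaddition of a nitrile ylide to an alkyne.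

Now go round the reacting atoms one at a time. C1 bears a phenyl group, an unsubstituted ring of six carbons. N9 bears nothing beyond its two neighbours in the chain, C1 and C3. C3 bears two hydrogens. C2 bears a methyl group. C8 bears a furan ring, a ring of five atoms with one oxygen; the ring carbon joined to C8 is separated from that oxygen by one further ring carbon. The two ends of the alkyne differ, and the drawing pairs them in one definite way: the phenyl-bearing C1 bonds to the furan-bearing C8, and the methylene carbon C3 bonds to the methyl-bearing C2.

Follow those bonds round and a new ring appears in the product, also of five atoms: C1, N9, C3, C2, C8 in that order. N9 stands in it between C1 and C3, with a double bond to C1 and a single bond to C3. The phenyl and furan rings now stand on neighbouring ring atoms, C1 and C8, and the methyl group stands on C2, next to C3, which keeps its two hydrogens.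

Energies are electronic, at B3LYP-D3(BJ)/def2-SVP in the gas phase, counted from the complex of the two partners; how far a bond has come means the share made of its change in Wiberg bond order between the path's two ends. This step's barrier is 15.4 kcal/mol and its reaction energy -80.9 kcal/mol. The saddle point has C1-C8 at 2.49 Å (bond order 0.18) and C3-C2 at 2.43 Å (bond order 0.22). At the saddle point the two forming bonds have come 19% of their way on the mean; its class, 207 steps computed alike, has a median of 19%, with eight of ten from 16% to 20%: this step lies at that median. Up to a reaction energy of -86.8 kcal/mol, their median, these steps make up the more downhill half, with saddle points at a median of 18%; the other half at 19%: within a point of each other: in this class the two halves do not part; this step is of the less downhill half. The 167 classes computed alike, cut in three by their median reaction energies: in the most downhill third (-107.9 kcal/mol to -35.0 kcal/mol) the classes' saddle points lie at a median of 26%, in the middle third at 39%, in the third at the uphill end (-7.8 kcal/mol to +38.4 kcal/mol) at 51%; this step's class, at -86.8 kcal/mol, is of the first third; for related steps textbooks know this direction, the more downhill the earlier the saddle point, as the Hammond postulate. On a next step of this step's class allow for 3 points to either side of the class's median: eight of ten or more of its steps lie within that.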